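Which bonds have to be made and broken between the labelled atoms in `O=[C:9]=[CH:7]/[CH:4]=[C:6](/c1ccccc1F)[CH:8]=[CH2:5]>>O=[C:9]1[CH2:5][CH:8]=[C:6](c2ccccc2F)[CH:4]=[CH:7]1`? As drawn, from left to right, this step is a six-electron ring closure of a dienylketene to a cyclohexa-2,4-dienone. What do you have at the start? The reactant is a ketene: C9 carries the oxygen and a double bond to C7. From C7 a single bond runs to C4, C4-C6 is a double bond, and C6-C8 is a single bond to the vinyl group that ends in the methylene carbon C5. C6 also bears the ortho-fluorophenyl group, and across C4-C6 you find C7 and C8 drawn cis. Which bond is new? C9-C5 forms, joining the ketene carbon to the methylene end, and no bond breaks outright. The double bonds shift: C9-C7 drops to a single bond, C7-C4 rises to a double bond, C4-C6 drops to a single bond, C6-C8 rises to a double bond and C8-C5 drops to a single bond. What is new in the product? A six-membered carbon ring closed by C9-C5, with C9 now a ring ketone carbon and C5 a ring methylene carbon. The geometries come from B3LYP-D3(BJ)/def2-SVP; the barriers, electronic energies in the gas phase, count from the minimum at the reactant end of the path. Between B3LYP-D3(BJ)/def2-SVP and B3LYP-D3(BJ)/def2-TZVP this step's barrier moves by +0.9 kcal/mol: from 6.5 kcal/mol to 7.4 kcal/mol. Over 62 steps of the class, computed alike, that change has a median of +1.0 kcal/mol; its middle eight tenths run from +0.8 kcal/mol to +1.2 kcal/mol: this step lies inside that span. To estimate the barrier at B3LYP-D3(BJ)/def2-TZVP of a next step computed alike, take its barrier at B3LYP-D3(BJ)/def2-SVP, add the median of the class and keep 0.2 kcal/mol as allowance; eight of ten or more of the counted steps lay inside. Left as it stands, this step's 6.5 kcal/mol at B3LYP-D3(BJ)/def2-SVP lies 0.9 kcal/mol from its barrier at B3LYP-D3(BJ)/def2-TZVP; adding the median gives 7.5 kcal/mol and leaves 0.1 kcal/mol: within the allowance. This step belongs to the 62 steps counted.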